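`CC(N)=[C:9]=[C:6]([NH2:3])[CH3:7]`

Notes on one step of one molecule. C6 bears an amino group, N3, and a methyl group, C7. Its neighbour C9 is the middle carbon of a three-carbon chain, with a double bond to each side and no group of its own. The far end of that chain is an unlabelled carbon with a methyl group and an amino group, the same pair as on C6. Drawn out, the step is `CC(N)=[C:9]=[C:6]([NH2:3])[CH3:7]>>C/C(N)=[C:9](\[C-:6]=[NH2+:3])[CH3:7]`. A class here gathers steps in which the same bonds change; in this step a carbon-carbon bond forms, a carbon-carbon bond breaks, a carbon-nitrogen single bond becomes a double bond and a carbon-carbon double bond becomes a single bond; its fellow members are steps that start from one molecule, from a public data set, recomputed here. The sorting looks at the changing bonds and at which of them share an atom, at nothing beyond in the molecule; the members hold up to 10 non-hydrogen atoms. One molecule goes in and one comes out, and the methyl carbon C7 changes its partner inside the chain. C7-C6 breaks and C7-C9 forms. C6-N3 rises to a double bond, and C6-C9 drops to a single bond. At the saddle point C6, C7 and C9 form a ring, and N3 lies outside it. New in the product is the branch at C9, which now bears the methyl group C7 as well as C6. C6 has no hydrogen and only two neighbours, C9 and N3, and it carries a formal negative charge. N3 bears two hydrogens and a formal positive charge, and the molecule is neutral overall. One level throughout, B3LYP-D3(BJ)/def2-SVP, gas phase, geometries and harmonic frequencies included; in this class one molecule passes through the saddle point; each barrier is taken from the minimum at the reactant end of the path. No vibration is ever at rest; what all of them keep at absolute zero is the zero-point energy, and its change enters the barrier. The electronic barrier of this step, 70.1 kcal/mol, becomes 67.6 kcal/mol with zero-point energy: the correction amounts to -2.5 kcal/mol. Among 110 steps of this class the correction runs from -2.6 kcal/mol to -1.6 kcal/mol in four cases of five, with -2.0 kcal/mol as its median; the step told here lies inside that range. The rule to carry over: electronic barrier less 2.0 kcal/mol gives the barrier with zero-point energy, within 0.6 kcal/mol for at least four in five counted steps. Applied here the rule yields 68.1 kcal/mol, the calculation 67.6 kcal/mol; that leaves 0.5 kcal/mol, which is inside the margin.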